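The reaction as drawn is `COC(=O)[C@@]1(SC)C[C@H:4]2[N:2]=[N:6][C@:8]1(C)[N:5]=[N:7]2>>COC(=O)[C@@]1(SC)C[CH:4]=[N:2][N:6]=[C:8]1C.[N:7]#[N:5]`: C8-N5 and N7-C4 break, and no new bond forms between atoms that were unbonded. C8 is the ring carbon with the methyl group, and C4 is the ring carbon with a hydrogen. N5 and N7 leave as dinitrogen, with N5-N7 ending as its triple bond. C8-N6 rises to a double bond, C4-N2 rises to a double bond, and N2-N6 drops to a single bond. The six-membered ring that remains still holds the ester group and the methylsulfanyl group on one carbon.

The step drawn here, read from left to right, is a retro-Diels-Alder loss of dinitrogen from the bicyclic adduct of an azine and an alkene.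

Three things stay open. How high is the saddle point that this bond breaking passes through? From which point does one count that height? And what becomes of the number when the level of theory or the medium changes?

An energy needs a convention before it means anything. Unless something else is named, an energy here is an electronic energy at ωB97M-V/def2-TZVP on geometries from B3LYP-D3(BJ)/def2-SVP in the gas phase, and a barrier is counted from the reactant at its lowest located minimum. On that footing the calculation arrives at a barrier in electronic energy above the reactant at its lowest located minimum at ωB97M-V/def2-TZVP//B3LYP-D3(BJ)/def2-SVP in the gas phase that comes to 11.4 kcal/mol.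

From where else can the count start? The reactant here is one molecule, and the path has a reactant end with a minimum of its own. Starting there, the calculation has a barrier in electronic energy above the minimum at the reactant end of the path at ωB97M-V/def2-TZVP//B3LYP-D3(BJ)/def2-SVP in the gas phase that comes to 11.4 kcal/mol.

Does the number stay put when only the functional changes? For this comparison the structures stay as they are. With the saddle point and the minima on both sides kept as optimised at B3LYP-D3(BJ)/def2-SVP, the barrier in electronic energy above the reactant at its lowest located minimum in the gas phase comes to 8.4 kcal/mol at B3LYP-D3(BJ)/def2-SVP, 10.1 kcal/mol at M06-2X/def2-TZVP, 10.8 kcal/mol at PBE0-D3(BJ)/def2-TZVP, 11.6 kcal/mol at ωB97X-D/def2-TZVP and 11.4 kcal/mol at ωB97M-V/def2-TZVP.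

How far does each of three levels sit from the level of the geometry? In electronic energy in the gas phase, the change from B3LYP-D3(BJ)/def2-SVP to M06-2X/def2-TZVP//B3LYP-D3(BJ)/def2-SVP raises the barrier, counted from the reactant at its lowest located minimum, by 1.7 kcal/mol. Next, in electronic energy in the gas phase, the change from B3LYP-D3(BJ)/def2-SVP to PBE0-D3(BJ)/def2-TZVP//B3LYP-D3(BJ)/def2-SVP raises the barrier, counted from the reactant at its lowest located minimum, by 2.4 kcal/mol. Then, in electronic energy in the gas phase, the change from B3LYP-D3(BJ)/def2-SVP to ωB97X-D/def2-TZVP//B3LYP-D3(BJ)/def2-SVP raises the barrier, counted from the reactant at its lowest located minimum, by 3.2 kcal/mol.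

One question on the barrier remains: how far does a surrounding medium move it? Going from the gas phase to a conductor-like polarizable continuum model of acetonitrile at B3LYP-D3(BJ)/def2-SVP, in electronic energy, moves the barrier, counted from the reactant at its lowest located minimum, by 0.2 kcal/mol, which counts as about the same, and going from the gas phase to the SMD (solvation model based on density) continuum model of acetonitrile at B3LYP-D3(BJ)/def2-SVP, in electronic energy, moves the barrier, counted from the reactant at its lowest located minimum, by 0.6 kcal/mol, which counts as about the same. For the other solvent, going from the gas phase to a conductor-like polarizable continuum model of toluene at B3LYP-D3(BJ)/def2-SVP, in electronic energy, moves the barrier, counted from the reactant at its lowest located minimum, by 0.2 kcal/mol, which counts as about the same, and going from the gas phase to the SMD (solvation model based on density) continuum model of toluene at B3LYP-D3(BJ)/def2-SVP, in electronic energy, moves the barrier, counted from the reactant at its lowest located minimum, by 0.4 kcal/mol, which counts as about the same.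

Where does the step lead, once the dinitrogen has left? The step has a reaction energy of -39.4 kcal/mol in electronic energy between the minima at the two ends of the path at B3LYP-D3(BJ)/def2-SVP in the gas phase. It also has a reaction energy of -41.7 kcal/mol in electronic energy between the minima at the two ends of the path at ωB97M-V/def2-TZVP//B3LYP-D3(BJ)/def2-SVP in the gas phase.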